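Here is my step, `[OH+]=C([CH:8]=[CH2:5])/[C:3](F)=[CH:1]/F>>OC1=[C:3](F)[C@@H:1](F)[CH2:5][CH+:8]1`: what has to happen to its bonds, and what barrier belongs to it?

C5-C1 is the one bond that forms, no bond breaks outright, and the two double bonds C5-C8 and C3-C1 each drop to a single bond.

The step drawn here, read from left to right, is a Nazarov cyclisation.

Now let us take the structures slowly. The reactant, `[CH2:5]=[CH:8]C(=[OH+])/[C:3](F)=[CH:1]/F`, is a cation with an unlabelled central carbon that carries a protonated carbonyl oxygen, so the positive formal charge stands on that oxygen. Two arms hang from the central carbon. In one arm, C8 bears one hydrogen and is double-bonded to C5, a terminal methylene group. In the other arm, C3 bears one fluorine and is double-bonded to C1, which bears a second fluorine and one hydrogen. C5 and C1 are the two ends of a chain of five carbons, counting C8, the central carbon and C3, and they are not yet bonded to each other.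

In the product, `OC1=[C:3](F)[C@@H:1](F)[CH2:5][CH+:8]1`, the new C5-C1 bond closes a five-membered ring of carbon atoms. C5 is now a ring methylene group, and C1 is a stereocentre bearing its fluorine and hydrogen. The oxygen is now a neutral hydroxyl group, on a ring carbon doubly bonded to C3, which keeps its fluorine. The positive formal charge stands on C8, a ring carbon with one hydrogen, bonded to the hydroxyl-bearing carbon.

Barriers from the reactant at its lowest located minimum, in electronic energy, in the gas phase, on geometries optimised at B3LYP-D3(BJ)/def2-SVP.

This step's barrier reads 19.7 kcal/mol at M06-2X/def2-TZVP and 18.8 kcal/mol at ωB97M-V/def2-TZVP, a move by -0.9 kcal/mol.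

In its class, 130 steps computed alike, the same change comes to -0.7 kcal/mol in the median and to between -1.4 kcal/mol and -0.2 kcal/mol in eight of ten: this step lies inside that span.

A next step of this class computed alike: its barrier at M06-2X/def2-TZVP plus the class's median, give or take 0.7 kcal/mol, is what to expect at ωB97M-V/def2-TZVP: it held in eight of ten or more of these steps.

For this step too the sum came within the allowance: 19.0 kcal/mol, 0.2 kcal/mol from its barrier at ωB97M-V/def2-TZVP; taken as it is, the barrier at M06-2X/def2-TZVP misses that at ωB97M-V/def2-TZVP by 0.9 kcal/mol; this step is itself among the 130 steps counted.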